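In the reactant `O=C(Nc1ccc(F)cc1)[C@@H]1CCCC[C@H]1[N:3](CCC[CH2:5][Br:6])Cc1c[nH]c2ccccc12`, N3 is a tertiary amine nitrogen with three carbon groups: a cyclohexane ring carbon, an indolylmethyl group and a four-carbon chain. The ring carbon next to that cyclohexane carbon bears an amide group, whose nitrogen carries a fluorophenyl ring. The far end of the chain is the methylene carbon C5, which bears Br6. The step as drawn is `O=C(Nc1ccc(F)cc1)[C@@H]1CCCC[C@H]1[N:3](CCC[CH2:5][Br:6])Cc1c[nH]c2ccccc12>>O=C(Nc1ccc(F)cc1)[C@@H]1CCCC[C@H]1[N+:3]1(Cc2c[nH]c3ccccc23)CCC[CH2:5]1.[Br-:6]`. In kind, the step is a ring closure in which an amine drives out bromide from its own chain. Two bonds change: N3-C5 forms and C5-Br6 breaks. The new ring of the product is five-membered. Its nitrogen carries a formal positive charge, and bromide stands apart as an anion.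

The forecaster reasoned that a neutral molecule turning into an ion pair would have nothing around it to ease the charges. The forecaster thought that the large groups on N3 would raise the cost of a fourth bond at nitrogen. It expected the amide hydrogen to turn toward the departing bromide and give some internal help. That help should bring the barrier below that of an unassisted amine alkylation. The forecaster argued that separating the charges would demand a long stretch of C5-Br6 at the transition state. The forecaster pictured the forming N3-C5 bond as advanced there.

The neural network potential OrbMol v2 supplied both energies and geometries. Barriers count from the minimum on the reactant side, as gas-phase free energy (Grimme's treatment of low modes, at 298 K and 1 atm), save where noted. How long are the two bonds at the transition state? The optimised structure shows N3-C5 at 2.03 Å and C5-Br6 at 2.55 Å at the saddle point. The forecast of 2.03 Å for N3-C5 was right to the printed digit. The forecast of 2.55 Å for C5-Br6 was right to the printed digit. For comparison, the two flanking structures give C5-Br6 measuring 1.95 Å at the path's reactant end and an N3-C5 distance of 1.53 Å at the path's product end. The bond orders are of Wiberg's kind, taken from GFN2-xTB. The saddle point carries an N3-C5 bond order of 0.36 at the saddle and a C5-Br6 bond order of 0.51.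

How high is the step? The calculation yields a 31.1 kcal/mol barrier. The blind guess of 23.0 kcal/mol for the barrier ended up 8.1 kcal/mol too low. For the overall balance, the step comes to a -5.4 kcal/mol reaction energy between the two end minima, the products staying together as an ion pair. The path started from a single initial conformer. The potential approximates ωB97M-V/def2-TZVPD.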